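Which bonds between labelled atoms have to be made and broken in `O=c1o[cH:5][cH:9][cH:7][cH:6]1.COC[C:4](C(=O)OC)=[CH2:8]>>COC[C@:4]1(C(=O)OC)[C@@H:6]2C(=O)O[C@@H:5]([CH:9]=[CH:7]2)[CH2:8]1`?

As drawn, from left to right, this step is a Diels-Alder reaction of a 2-pyrone with an alkene.

What does the pyrone bring? It is a six-membered ring of five carbons and one oxygen. Starting from the ring oxygen, the ring runs through C5, C9, C7 and C6 to a carbonyl carbon, which closes onto that oxygen. Written with localised bonds, C9-C5 and C6-C7 are double bonds and C7-C9 is the single bond between them. Each of these four carbons bears one hydrogen. C5 is the carbon attached to the ring oxygen, and C6 is the carbon attached to the carbonyl carbon.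

What does the alkene bring? Its double bond is C4-C8. C8 is a methylene end with two hydrogens. C4 bears no hydrogen: it carries a methoxymethyl group and a methyl ester group.

Which atoms are joined? Two bonds form, C6-C4 and C5-C8. The first of these links the pyrone carbon next to the carbonyl to the alkene carbon with the two groups, and the second links the pyrone carbon next to the ring oxygen to the methylene end.

What happens to the bonds already there? Nothing breaks; four bonds change their order. C4-C8 drops to a single bond, C6-C7 drops to a single bond, and C9-C5 drops to a single bond. C7-C9 rises to a double bond.

What is new in the product? A six-membered all-carbon ring now runs through C4, C6, C7, C9, C5 and C8, and the carbonyl carbon and ring oxygen link C6 to C5 as a bridge. C5 bears the ring oxygen, C8, C9 and one hydrogen. C6 bears the carbonyl carbon, C4, C7 and one hydrogen. C4 bears both of its groups, C6 and C8. C8 bears C4, C5 and two hydrogens.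

In this class two molecules meet at the saddle point; level, geometries and harmonic frequencies: B3LYP-D3(BJ)/def2-SVP, gas phase; both barriers count from the separated molecules. Added here is the change in zero-point energy, the energy that a molecule's vibrations keep even at absolute zero. A correction of +1.6 kcal/mol leads from 10.6 kcal/mol in electronic energy to 12.2 kcal/mol with zero-point energy. 34 reactions counted for the class: a median correction of +1.5 kcal/mol, four in five between +1.3 kcal/mol and +1.7 kcal/mol. Adding 1.5 kcal/mol to the electronic barrier of each of these reactions gave the one with zero-point energy to within 0.2 kcal/mol in at least four cases in five: the margin to keep. This reaction's own sum, 12.1 kcal/mol, misses the computed 12.2 kcal/mol by 0.1 kcal/mol: inside the margin.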